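Notes to self, groups at the reacting atoms, straight off the drawing: `C[N:1]=[N+:8]=[N-:5].C[C:3](C)=[CH2:6]>>C[N:1]1[N:8]=[N:5][CH2:6][C:3]1(C)C`. The step drawn here, read from left to right, is a 1,3-dipolar cycloaddition of an azide to an alkene.

The azide is `C[N:1]=[N+:8]=[N-:5]`, methyl azide, a chain of three nitrogens in the order N1, N8, N5. N1 bears the methyl group. N8 stands in the middle of the chain and carries the formal plus charge. N5 is the outer end, carries the formal minus charge and bears no group at all.

The alkene is `C[C:3](C)=[CH2:6]`, isobutene. Its carbons are C3 and C6, joined by a drawn double bond. C3 bears two methyl groups and has no hydrogen. C6 is a methylene end with two hydrogens and no other group.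

Now the pairing, as the labels give it. N1 meets C3, and N5 meets C6. The new bond N1-C3 therefore joins the two substituted atoms: one methyl group on the nitrogen, two on the carbon, three methyl groups in all on its two atoms. The new bond N5-C6 joins the two atoms that bear no carbon group: a bare nitrogen end and a methylene end.

Bond by bond: N1-C3 forms. N5-C6 forms. That makes two new bonds, in the same step, and no bond breaks. N1-N8 drops to a single bond. C3-C6 drops to a single bond. N8-N5 is drawn as a double bond on both sides of the arrow, and the formal charges of the azide are gone from the drawn product.

The product is `C[N:1]1[N:8]=[N:5][CH2:6][C:3]1(C)C`, a ring of five atoms that runs N1, N8, N5, C6, C3 and back to N1. In it N1 has three neighbours: the methyl carbon, N8 and C3. C3 has four carbon or nitrogen neighbours: its two methyl groups, N1 and C6. C6 sits between C3 and N5 with its two hydrogens.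

At the saddle point the reacting atoms form a ring of five atoms. How far have N1-C3 and N5-C6 come by then, and where does that place this step among its like?

A bond's progress is the share made of its change in Wiberg bond order from end to end of the path; the energies, electronic, in the gas phase, at B3LYP-D3(BJ)/def2-SVP, count from the complex of the two partners. The step has a barrier of 20.3 kcal/mol and a reaction energy of -22.3 kcal/mol. The saddle point in numbers: N1-C3 2.20 Å (bond order 0.28) and N5-C6 2.12 Å (bond order 0.38). There the two forming bonds have come 34% of their way on the mean; in its class, 434 steps computed alike, the median is 35% and eight of ten lie between 26% and 39%: this step lies inside that span. These steps split at their median reaction energy, -21.0 kcal/mol: the more downhill half has its saddle points at a median of 34%, the other half at 37%: in this class the bonds have come less far at the saddle points of the more downhill steps; this step is of the more downhill half. Its class beside two others computed alike, in the order of their median reaction energies; each gives that median and the median of how far the bonds have come at the saddle points: a 1,3-dipolar cycloaddition of an azide to an alkyne, 145 steps: -66.6 kcal/mol, 22%; this step's class, 434 steps: -21.0 kcal/mol, 35%; a [1,5]-sigmatropic hydrogen shift, 508 steps: -3.4 kcal/mol, 49%. Within 9 points of the median of this step's class: there lie eight of ten or more of its steps, and so much a next step of the class has to allow for; less far the more downhill that next step is.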